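Which bonds have to be made and which broken, and between which labelled atoms, in `CC[C:2]#[N+:8][N-:7]C.COC(=O)[C:3]#[N:9]>>CC[c:2]1[n:8][n:7](C)[c:3](C(=O)OC)[n:9]1`?

As drawn, from left to right, this step is a 1,3-dipolar cycloaddition of a nitrile imine to a nitrile.

Two new bonds stand on the product side: C2-N9 and N7-C3. No bond is gone outright. C2-N8 is drawn triple in the reactant and double in one alternating drawing of the product ring. N9-C3 is likewise drawn triple in its reactant and double in that same drawing.

What are the two molecules on the left? The nitrile imine is an open chain of C2, N8 and N7, with a formal positive charge on N8 and a formal negative charge on N7. The nitrile is a cyano group, C3 triple-bonded to N9, on a methyl ester.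

What stands on the right? The product is a triazole: a five-membered ring of three nitrogens and two carbons, with no formal charge.

What sits at the reacting atoms? C2 carries an ethyl group, and N7 a methyl group. C3 carries the methyl ester group, attached through its carbonyl carbon. N9 carries no substituent.

By reaction energy is meant the difference between the separate, relaxed molecules of the two sides; both levels are run on one set of geometries, from B3LYP-D3(BJ)/def2-SVP; electronic energies in the gas phase are used throughout.

From M06-2X/def2-TZVP to ωB97M-V/def2-TZVP this step's reaction energy goes from -93.6 kcal/mol to -95.9 kcal/mol; the shift is -2.3 kcal/mol.

Within the class, over 63 counted steps, the shift has its median at -2.6 kcal/mol; -3.4 kcal/mol to -1.9 kcal/mol holds eight of ten; this step is among those counted and lies inside that span.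

For a further step in this class, take 2.6 kcal/mol off its reaction energy at M06-2X/def2-TZVP to estimate the one at ωB97M-V/def2-TZVP; the margin is 0.8 kcal/mol (how far the span above reaches from its median); the margin is on the shift between the two levels alone, not on how accurate either level is.

Worked on this step, -93.6 kcal/mol less 2.6 kcal/mol makes -96.2 kcal/mol; at ωB97M-V/def2-TZVP the calculation gives -95.9 kcal/mol, a gap of 0.3 kcal/mol, inside the margin.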